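`COC[CH:3]=[CH2:8].N#Cc1cccc([C:6](=[O:2])[O:5][OH:1])c1>>COC[C@@H:3]1[CH2:8][O:1]1.N#Cc1cccc([C:6]([OH:2])=[O:5])c1`

`COC[CH:3]=[CH2:8].Fc1cc(F)cc([C:6](=[O:2])[O:5][OH:1])c1>>COC[C@H:3]1[CH2:8][O:1]1.Fc1cc(F)cc([C:6]([OH:2])=[O:5])c1`

Read from left to right, both reactions drawn here are of one class: each is an epoxidation of an alkene by a peracid (the Prilezhaev reaction).

Same alkene in both: allyl methyl ether, with the terminal methylene carbon C8 doubly bonded to C3, and C3 carrying the methoxymethyl group. The oxidant has the same reacting core in both as well, a peroxy acid group. C6 carries the carbonyl oxygen O2 and the peroxy oxygen O5; O5 carries O1, and O1 holds H1.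

The bond changes are identical for the two members. O1 is the oxygen handed to the alkene: C8-O1 and C3-O1 form, and O1-O5 breaks. H1 crosses to the carbonyl oxygen: O1-H1 breaks and H1-O2 forms. That makes three bonds formed and two broken. As drawn, C8-C3 drops to a single bond, O5-C6 rises to a double bond, and C6-O2 drops to a single bond.

What differs is the aryl group. The 3-cyanophenyl member has a phenyl ring with one cyano group; the 3,5-difluorophenyl member has a phenyl ring with two fluorine atoms. This ring is bonded directly to C6, an atom that keeps its three neighbours while its bonds to O2 and O5 change order. Each ring substituent stands two ring bonds from the ring carbon attached to C6.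

One product is an epoxide, a three-membered ring with one oxygen. In it, O1 bridges C3 and C8, and C3 keeps the methoxymethyl group; the two members draw C3 with opposite configuration, but the choice is arbitrary: these epoxides are mirror images, and each reaction gives both. The other product is the benzoic acid that keeps each member's aryl group, with the former H1 on O2 and O5 as its carbonyl oxygen.

The two barriers have the same kind of zero: the separated molecules; one set of geometries, from the gas phase, serves both media; the barriers are given in electronic energy, all of them at B3LYP-D3(BJ)/def2-SVP; no lower barrier is named where the two lie within 1.0 kcal/mol.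

The barriers in the gas phase are 10.1 kcal/mol for the 3-cyanophenyl member and 8.8 kcal/mol for the 3,5-difluorophenyl member: the 3,5-difluorophenyl member has the lower barrier, by 1.3 kcal/mol.

In a conductor-like polarizable continuum model of acetonitrile one finds a barrier of 9.2 kcal/mol for the 3-cyanophenyl member and of 7.8 kcal/mol for the 3,5-difluorophenyl member: the two lie 1.4 kcal/mol apart, and the 3,5-difluorophenyl member has the lower barrier.

Going from the gas phase to the conductor-like model of acetonitrile, the barrier of the 3-cyanophenyl member moves by -0.9 kcal/mol, that of the 3,5-difluorophenyl member by -1.0 kcal/mol; with its sign, as the 3,5-difluorophenyl member's barrier less the 3-cyanophenyl member's, the gap reads -1.3 kcal/mol and then -1.4 kcal/mol: a move of 0.1 kcal/mol.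

Among 539 counted pairs that 397 reactions of the class form, 1.7 kcal/mol is the median size of a barrier's move and 0.5 kcal/mol that of a gap's; eight of ten gaps move by 1.3 kcal/mol or less; 380 of the pairs have a gap that is called in the gas phase: in the conductor-like model of acetonitrile the order is kept in 320 of these, turned round in 3 and too close to call in 57; this pair is one of those counted.

When a further pair of the class is taken up, the gap in the gas phase stands for the gap in the conductor-like model of acetonitrile, give or take 1.3 kcal/mol in eight cases of ten; a single barrier is another matter: its median move, 1.7 kcal/mol, is at least twice the gap's, 0.5 kcal/mol; the 1.3 kcal/mol comes from the spread of the gaps' moves and says nothing of the error of the continuum model.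

With 0.1 kcal/mol, the move of this pair's gap lies within the allowance of 1.3 kcal/mol; the pair's order holds: the 3,5-difluorophenyl member has the lower barrier in the gas phase and in the conductor-like model of acetonitrile.

How often such an estimate holds was counted on some computed cases of the class; for further cases it may hold less often.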